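Which bonds have to be made and broken in `C[N-:9][N+:4]#[C:1]C(F)(F)F.CC(=O)O[CH:3]=[CH2:5]>>CC(=O)O[C@@H:3]1[C:1](C(F)(F)F)=[N:4][N:9](C)[CH2:5]1`, and how high is the barrier of this step?

Two bonds have to be made, C1-C3 and N9-C5, and none has to be broken outright: C1-N4 drops to a double bond, and C3-C5 drops to a single bond. The step drawn here, read from left to right, is a 1,3-dipolar cycloaddition of a nitrile imine to an alkene.

Take the two molecules in turn. The nitrile imine, `C[N-:9][N+:4]#[C:1]C(F)(F)F`, offers a chain of three atoms: C1, N4 and N9. C1 bears a trifluoromethyl group and is joined to N4 by a triple bond. N4 carries the formal positive charge and is joined by a single bond to N9. N9 carries the formal negative charge and bears a methyl group.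

The alkene, `CC(=O)O[CH:3]=[CH2:5]`, is vinyl acetate, with its double bond between C3 and C5. C3 bears one hydrogen and the oxygen of the acetate group. C5 is a methylene end with two hydrogens and no other substituent. The bonds inside the acetate group, the methyl group and the trifluoromethyl group are drawn alike on both sides of the reaction.

What is new in the product, `CC(=O)O[C@@H:3]1[C:1](C(F)(F)F)=[N:4][N:9](C)[CH2:5]1`, is a five-membered ring of C3, C1, N4, N9 and C5, and it carries no formal charges. C1 now stands in the ring with its trifluoromethyl group, and C3 is a ring carbon with the acetate oxygen, one hydrogen and a defined configuration as drawn.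

Geometries from B3LYP-D3(BJ)/def2-SVP; on them electronic energies in the gas phase, barriers from the separated molecules. This step's barrier is 9.4 kcal/mol at M06-2X/def2-TZVP and 8.2 kcal/mol at ωB97M-V/def2-TZVP: it moves by -1.2 kcal/mol. Of its class 173 steps are computed alike: for them that move has a median of -1.2 kcal/mol, and eight of ten lie between -1.7 kcal/mol and -0.7 kcal/mol: this step lies inside that span. Add the class's median to a barrier at M06-2X/def2-TZVP: in eight of ten or more of these steps the sum lay within 0.5 kcal/mol of the barrier at ωB97M-V/def2-TZVP; on a next step of the class allow for as much. For this step the sum is 8.2 kcal/mol and the barrier at ωB97M-V/def2-TZVP 8.2 kcal/mol: 0.0 kcal/mol apart, within the allowance.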